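`CC[C:1](C)([C:6]#[CH:9])[CH:7]=O`

Student: How far does the barrier of this formyl shift depend on the level at which it is evaluated?

Tutor: Begin with the ring in which the bonds change. At the saddle point the reacting atoms C1, C6, C9 and C7 form a ring of four atoms. Read the reactant `CC[C:1](C)([C:6]#[CH:9])[CH:7]=O` to see what this ring has to do. C1 is a quaternary carbon that carries a methyl group, an ethyl group, the alkyne carbon C6 and the aldehyde carbon C7. C9 is the terminal carbon of the alkyne. In the product `CC[C:1](C)=[C:6]=[CH:9][CH:7]=O` the aldehyde group stands on C9. Along the way C1-C7 breaks and C7-C9 forms. C1-C6 rises to a double bond, and the triple bond C9-C6 is drawn as a double bond in the product, so an allene runs from C1 through C6 to C9.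

The saddle point and the minima on both sides of it were optimised at B3LYP-D3(BJ)/def2-SVP, and the three remaining levels are single points on those structures. Two things are open. What does each change of level do to the barrier? How high is the barrier at each level?

A convention comes before any energy: energies are given in electronic energy at B3LYP-D3(BJ)/def2-SVP in the gas phase, unless something else is named, and a barrier is counted from the minimum at the reactant end of the path.

Now the shifts, one level after another. Take the level with the same basis set to start with: in electronic energy in the gas phase, the change from B3LYP-D3(BJ)/def2-SVP to B3LYP/def2-SVP//B3LYP-D3(BJ)/def2-SVP moves the barrier, counted from the minimum at the reactant end of the path, by 0.0 kcal/mol, which counts as about the same. Next comes a level with another basis set: in electronic energy in the gas phase, the change from B3LYP-D3(BJ)/def2-SVP to M06-2X/def2-TZVP//B3LYP-D3(BJ)/def2-SVP raises the barrier, counted from the minimum at the reactant end of the path, by 1.9 kcal/mol. For the third level, in electronic energy in the gas phase, the change from B3LYP-D3(BJ)/def2-SVP to ωB97M-V/def2-TZVP//B3LYP-D3(BJ)/def2-SVP raises the barrier, counted from the minimum at the reactant end of the path, by 3.6 kcal/mol.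

Then the barriers themselves, in the same order of levels. For the formyl shift from C1 to C9, the barrier in electronic energy above the minimum at the reactant end of the path in the gas phase, always with the saddle point and the minima on both sides as optimised at B3LYP-D3(BJ)/def2-SVP, comes to 50.7 kcal/mol at B3LYP-D3(BJ)/def2-SVP, 50.7 kcal/mol at B3LYP/def2-SVP, 52.7 kcal/mol at M06-2X/def2-TZVP and 54.3 kcal/mol at ωB97M-V/def2-TZVP.

The reaction energies get a paragraph of their own. At the geometry's own level the calculation finds a reaction energy in electronic energy between the minima at the two ends of the path at B3LYP-D3(BJ)/def2-SVP in the gas phase that comes to -11.9 kcal/mol. The next single point has a reaction energy in electronic energy between the minima at the two ends of the path at B3LYP/def2-SVP//B3LYP-D3(BJ)/def2-SVP in the gas phase that comes to -13.8 kcal/mol. Then comes a reaction energy in electronic energy between the minima at the two ends of the path at M06-2X/def2-TZVP//B3LYP-D3(BJ)/def2-SVP in the gas phase that comes to -6.5 kcal/mol. The series closes with a reaction energy in electronic energy between the minima at the two ends of the path at ωB97M-V/def2-TZVP//B3LYP-D3(BJ)/def2-SVP in the gas phase that comes to -7.3 kcal/mol.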